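In the reaction `F/[CH:6]=[CH:1]/[O:5][CH2:9][CH:2]=[CH2:7]>>F[C@H:6]([CH2:7][CH:2]=[CH2:9])[CH:1]=[O:5]`, a fluorine and one hydrogen sit on C6, and the ether oxygen O5 sits on the neighbouring alkene carbon C1. As drawn, the fluorine and O5 stand trans across the double bond between C6 and C1. O5 carries a methylene group, C9, which is joined to C2, the inner carbon of a terminal alkene whose outer methylene is C7. The reactant is thus an allyl vinyl ether with a fluorine on the vinyl terminus. Read along the chain, the atoms run C6, C1, O5, C9, C2, C7, with a double bond at each end and the single bond O5-C9 in the middle. The two chain ends, C6 and C7, are the carbons joined in the product `[CH2:9]=[CH:2][CH2:7][C@@H:6](F)[CH:1]=[O:5]`. There C6 bears the fluorine, one hydrogen, the methylene C7 and the aldehyde carbon C1, four different groups, so C6 is a stereocentre, drawn with a defined configuration. C7 is bonded to C2, and C2 is double-bonded to C9, now a terminal methylene. O5 is the aldehyde oxygen on C1. Reactant and product are isomers and both are open chains, so this is a rearrangement, of the Claisen type: one carbon-carbon bond forms, one carbon-oxygen bond breaks, and both double bonds move along the chain. The carbon-fluorine bond stays intact. At the saddle point the reacting atoms form a ring of six atoms, in a boat shape.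

Each number in a solvent rests on single points at the gas-phase geometries, in electronic energy at B3LYP-D3(BJ)/def2-SVP, and is set against the gas phase; the barrier is counted from the minimum at the reactant end of the path; up to 0.5 kcal/mol counts as about the same. The calculation finds a barrier of 28.2 kcal/mol in the gas phase. Acetonitrile lowers the barrier by 1.2 kcal/mol in the conductor-like model and lowers it by 1.2 kcal/mol in SMD. Toluene lowers the barrier by 0.6 kcal/mol in the conductor-like model and lowers it by 0.9 kcal/mol in SMD. Acetonitrile leaves the barrier 0.6 kcal/mol below where toluene leaves it, both in the conductor-like model. By charge is meant the IAO charge. The labelled atoms are the chain C6, C1, O5, C9, C2 and C7 as drawn in the reactant, and at them C6-C7 forms, O5-C9 breaks, C1-O5 rises to a double bond, C9-C2 rises to a double bond, C6-C1 drops to a single bond and C2-C7 drops to a single bond. The labelled atoms bear 0.32 e more charge, whatever its sign, at the transition state than at the reactant end of the path. Of every 100 of the 2,962 steps computed alike whose labelled atoms bear over 0.10 e more charge, signs aside, at the transition state, acetonitrile in the conductor-like model lowers the barrier in 71, leaves it about the same in 20 and raises it in 9: this step is one of the 71 with the lower barrier; in SMD acetonitrile lowers this step's barrier.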